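I start with the drawings. The azide is `FC(F)(F)c1ccc([N:2]=[N+:6]=[N-:5])cc1`. N2 carries the aryl ring, and that ring bears a trifluoromethyl group opposite the azide. N6 is the middle nitrogen, N5 the free end. The alkene is `C/[CH:3]=[CH:4]/[N+](=O)[O-]`. C3 carries the methyl group, C4 the nitro group. The product is `C[C@H:3]1[N:5]=[N:6][N:2](c2ccc(C(F)(F)F)cc2)[C@@H:4]1[N+](=O)[O-]`, a ring of five atoms. N2-C4 forms. N5-C3 forms. At the transition state the reacting atoms form a ring of five atoms.

What would one expect from the structures alone? The forecaster reasoned that the nitro group makes the alkene the electron acceptor and that the azide supplies electrons from its free end. It reasoned that the trifluoromethyl group weakens the azide as a donor, which should make the climb harder. The forecaster judged that the nitro group more than makes up for that. For the reaction energy, the forecaster reasoned that two new sigma bonds are bought with pi bonds, so energy should be released. It expected the release to be tempered by the nitro group's lost conjugation with the double bond and by the cost of the small ring.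

Now I need a convention: what follows is electronic energy at ωB97M-V/def2-TZVP on geometries from B3LYP-D3(BJ)/def2-SVP in the gas phase wherever nothing else is named, with each barrier counted from the separated molecules. For the saddle point the calculation gives a 19.3 kcal/mol barrier in electronic energy above the separated molecules at ωB97M-V/def2-TZVP//B3LYP-D3(BJ)/def2-SVP in the gas phase. On the height: the blind forecast of 18.0 kcal/mol for the barrier in electronic energy above the separated molecules at ωB97M-V/def2-TZVP//B3LYP-D3(BJ)/def2-SVP in the gas phase was 1.3 kcal/mol too low, which counts as a hit. Across the whole step I find a reaction energy in electronic energy between the separate, relaxed molecules of the two sides at ωB97M-V/def2-TZVP//B3LYP-D3(BJ)/def2-SVP in the gas phase that comes to -31.2 kcal/mol. The blind forecast of -25.0 kcal/mol for the reaction energy in electronic energy between the separate, relaxed molecules of the two sides at ωB97M-V/def2-TZVP//B3LYP-D3(BJ)/def2-SVP in the gas phase was 6.2 kcal/mol too high.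

That was one way to quote the barrier. I change the kind of energy, one step at a time. Zero-point energy comes next: going from electronic energy to electronic energy with zero-point energy at B3LYP-D3(BJ)/def2-SVP in the gas phase raises the barrier, counted from the separated molecules, by 1.1 kcal/mol. Then enthalpy: going from electronic energy to enthalpy at B3LYP-D3(BJ)/def2-SVP in the gas phase moves the barrier, counted from the separated molecules, by 0.6 kcal/mol, which counts as about the same. Then free energy: going from electronic energy to free energy (harmonic, 1 atm) at B3LYP-D3(BJ)/def2-SVP in the gas phase raises the barrier, counted from the separated molecules, by 14.3 kcal/mol. Soft vibrations need care. After Grimme, each vibration's entropy lies between that of a harmonic oscillator and that of a free rotor, closer to the rotor the softer the vibration, while zero-point energy and enthalpy stay harmonic. Treated so, the same saddle point has a 34.7 kcal/mol barrier in free energy (low modes after Grimme, 1 atm) above the separated molecules at ωB97M-V/def2-TZVP//B3LYP-D3(BJ)/def2-SVP in the gas phase. With the other standard state it is a 32.8 kcal/mol barrier in free energy (low modes after Grimme, 1 M) above the separated molecules at ωB97M-V/def2-TZVP//B3LYP-D3(BJ)/def2-SVP in the gas phase.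

Last, I move the starting point of the count. The same saddle point then stands as a 24.7 kcal/mol barrier in electronic energy above the complex of the two partners at ωB97M-V/def2-TZVP//B3LYP-D3(BJ)/def2-SVP in the gas phase.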